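What sits on the reacting atoms of `COc1cccc([N:7]=[N+:1]=[N-:2])c1.N#C[C:8](C#N)=[CH2:5]>>COc1cccc([N:7]2[N:1]=[N:2][C:8](C#N)(C#N)[CH2:5]2)c1`? In the azide, N7 is the nitrogen joined to the arene, N1 stands in the middle of the chain and N2 is its end. The same arene also carries a methoxy group. In the alkene, C8 bears two cyano groups and C5 is a plain methylene end. Two new bonds form, N7-C5 and N2-C8, and C5-C8 and N1-N7 each drop to a single bond. The product holds a ring of five atoms.

The step drawn here, read from left to right, is a 1,3-dipolar cycloaddition of an azide to an alkene.

What would one expect from these structures alone? The forecaster reasoned that the two cyano groups would make the alkene strongly electron-poor. It expected the filled azide orbital to donate into the empty alkene orbital. That push-pull match should cut the barrier against that of an unactivated alkene. For the whole step, the forecaster reasoned that two pi bonds would be traded for two sigma bonds. It expected a gain from that trade, tempered by the new ring and by the lost conjugation of the cyano groups.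

A sceptic first asks what kind of number is meant by the barrier. Unless something else is named, an energy here is an electronic energy at ωB97M-V/def2-TZVP on geometries from B3LYP-D3(BJ)/def2-SVP in the gas phase and a barrier is counted from the separated molecules. On that convention the saddle point stands at a 15.0 kcal/mol barrier at ωB97M-V/def2-TZVP//B3LYP-D3(BJ)/def2-SVP in the gas phase, in electronic energy, above the separated molecules. As for the height of this climb, the blind forecast of 14.0 kcal/mol for the barrier in electronic energy above the separated molecules at ωB97M-V/def2-TZVP//B3LYP-D3(BJ)/def2-SVP in the gas phase came out 1.0 kcal/mol too low, which counts as a hit.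

Does that number survive a change in the kind of energy? Zero-point energy brings a 15.8 kcal/mol barrier at ωB97M-V/def2-TZVP//B3LYP-D3(BJ)/def2-SVP in the gas phase, in electronic energy with zero-point energy, above the separated molecules. Enthalpy brings a 15.5 kcal/mol barrier at ωB97M-V/def2-TZVP//B3LYP-D3(BJ)/def2-SVP in the gas phase, in enthalpy, above the separated molecules.

Next comes the quantity that enters the rate of a step: the height of the transition state once thermal motion and entropy at a given temperature are counted. The calculation arrives at a 27.7 kcal/mol barrier at ωB97M-V/def2-TZVP//B3LYP-D3(BJ)/def2-SVP in the gas phase, in free energy (harmonic, 1 atm), above the separated molecules. What of the low modes? Their treatment after Grimme yields a 29.0 kcal/mol barrier at ωB97M-V/def2-TZVP//B3LYP-D3(BJ)/def2-SVP in the gas phase, in free energy (low modes after Grimme, 1 atm), above the separated molecules. What of the standard state? The two treatments then stand at a 25.8 kcal/mol barrier at ωB97M-V/def2-TZVP//B3LYP-D3(BJ)/def2-SVP in the gas phase, in free energy (harmonic, 1 M), above the separated molecules and a 27.1 kcal/mol barrier at ωB97M-V/def2-TZVP//B3LYP-D3(BJ)/def2-SVP in the gas phase, in free energy (low modes after Grimme, 1 M), above the separated molecules.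

From where should the count begin? The two partners also form a complex, and from that zero the calculation has a 21.9 kcal/mol barrier at ωB97M-V/def2-TZVP//B3LYP-D3(BJ)/def2-SVP in the gas phase, in electronic energy, above the complex of the two partners. In free energy, the same zero carries a 23.1 kcal/mol barrier at ωB97M-V/def2-TZVP//B3LYP-D3(BJ)/def2-SVP in the gas phase, in free energy (low modes after Grimme, 1 atm), above the complex of the two partners.

How far apart do the two zeros lie? Counted from the complex of the two partners the barrier in electronic energy at B3LYP-D3(BJ)/def2-SVP in the gas phase is 8.4 kcal/mol higher than counted from the separated molecules. One caution: in a basis of this size each partner borrows the other's basis functions once the two are close, which lowers the complex and the transition state by a few kcal/mol against the separated molecules (basis-set superposition).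

Where does the step lead? The step has a reaction energy of -21.3 kcal/mol at ωB97M-V/def2-TZVP//B3LYP-D3(BJ)/def2-SVP in the gas phase, in electronic energy, between the separate, relaxed molecules of the two sides. The blind forecast of -35.0 kcal/mol for the reaction energy in electronic energy between the separate, relaxed molecules of the two sides at ωB97M-V/def2-TZVP//B3LYP-D3(BJ)/def2-SVP in the gas phase came out 13.7 kcal/mol too low. The path has a reaction energy of -13.4 kcal/mol at ωB97M-V/def2-TZVP//B3LYP-D3(BJ)/def2-SVP in the gas phase, in electronic energy, between the minima at the two ends of the path. The geometry level gives a reaction energy of -8.0 kcal/mol at B3LYP-D3(BJ)/def2-SVP in the gas phase, in electronic energy, between the minima at the two ends of the path.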